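The reactant `CC(=O)OC[CH2:5][C:3](=O)[CH:7]=[N+:9]=[N-:6]` is an open chain, best read from its reacting end. C7 bears one hydrogen and the diazo group, in which N9 carries the formal positive charge and the terminal nitrogen, N6, the formal negative charge. Next to C7 stands C3, a carbonyl carbon with its oxygen, and on its other side C3 is bonded to C5. C5 is a methylene carbon with two hydrogens. Its remaining bond goes to a second methylene carbon, and that carbon holds the single-bonded oxygen of an acetate ester. The ester oxygen is thus separated from C5 by one methylene carbon, and from C3 by two.

The reaction as drawn is `CC(=O)OC[CH2:5][C:3](=O)[CH:7]=[N+:9]=[N-:6]>>CC(=O)OC[CH2:5][CH:7]=[C:3]=O.[N:9]#[N:6]`. C5 moves across from C3 to C7: C5-C3 breaks and C5-C7 forms, and in the same step C7-N9 breaks. N9 and N6 leave as a molecule of their own, dinitrogen, `[N:9]#[N:6]`, with N9-N6 ending as its triple bond. C3-C7 rises to a double bond. The organic product is the ketene `CC(=O)OC[CH2:5][CH:7]=[C:3]=O`. In it, C3 stands at the end of the chain, bonded to its oxygen and to C7 by two double bonds. C7 keeps its hydrogen and now carries C5 as its substituent. C5 keeps its two hydrogens and its bond to the second methylene carbon. The acetate ester stays on that methylene carbon, in the same place along the chain as in the reactant, and now lies two carbons away from C7.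

As drawn, this reaction is a Wolff rearrangement; a card of that class is counted over 56 such reactions that we have computed ourselves, each with a path that joins its two ends; all of them start from a diazoketone in which a primary carbon shifts (Wolff). Energies are electronic energies at ωB97M-V/def2-TZVP//B3LYP-D3(BJ)/def2-SVP in the gas phase; a barrier counts from the minimum at the reactant end of the path. The card's median barrier is 34.0 kcal/mol, and eight of ten of its barriers lie between 33.0 kcal/mol and 36.1 kcal/mol. Tried on its own members, each left out in turn, the median of the others misses the calculated barrier by 1.0 kcal/mol on the mean; 88% of these estimates lie within two kcal/mol. This reaction's own estimate, made without it, is 34.0 kcal/mol. Its calculated barrier is 34.4 kcal/mol. Against the card's middle eight tenths this barrier lies inside the span. The estimate missed by 0.4 kcal/mol, too low; that is smaller than the card's mean error of 1.0 kcal/mol. At the saddle point, C5-C7 measures 2.20 Å to 2.24 Å in eight of ten of the card's reactions, 2.22 Å by the card's estimate and 2.22 Å in the calculation; C5-C3 measures 1.59 Å to 1.64 Å in eight of ten of the card's reactions, 1.60 Å by the card's estimate and 1.61 Å in the calculation; C7-N9 measures 2.11 Å to 2.23 Å in eight of ten of the card's reactions, 2.19 Å by the card's estimate and 2.24 Å in the calculation. As judged by how far its bonds have changed, the saddle point is central.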